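What did the forecaster think on first seeing these two molecules? The forecaster thought of a group transfer around a ring. You have the imine `[H]/N=C/N=C` and the alcohol `C#CC(C)O`, and on the other side `CC=O` and `C#CC(N)N=C`. Here is the whole step with its labels: `[H]/[N:4]=[CH:2]/N=C.C#[C:5][CH:9](C)[OH:7]>>C[CH:9]=[O:7].C#[C:5][CH:2](N=C)[NH2:4]`. Read the drawn structures with me. C5-C2 forms and H7-N4 forms. C9-C5 breaks and O7-H7 breaks. C9-O7 rises to a double bond, and C2-N4 drops to a single bond. The six reacting atoms H7, O7, C9, C5, C2 and N4 make up a ring at the saddle point.

How did the reasoning go from there? The forecaster reasoned that C5 has to give up one carbon partner and take on another at the same atom. It reasoned that C5 would sit like a bridge between two carbons. Cleaving a carbon-carbon single bond in such a ring was expected to be costly, so the forecaster expected a high barrier. What about the hydrogen? The forecaster judged N4 to be basic and H7 to be acidic. H7 should therefore be largely on N4 at the saddle point, at close to the length of a finished bond. The forecaster pictured an oxygen that would push out the alkynyl group, and it pictured a C2 that would be made ready to receive it. The carbon transfer was expected to stand near its middle, with C5-C2 still long. The forecaster thought the attraction between the two reactants would take a little off the barrier, and it expected the value to stay high all the same. With the hydrogen mostly over, the carbon in the middle and an energy balance that it expected to be slightly unfavourable, the forecaster judged that the transition state would be late.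

The saddle point and the energies are the RGD1 data set's: electronic energies at B3LYP-D3/TZVP in the gas phase, each side as the set optimised it, each molecule on its own. The set assigned the saddle point to this reaction with a trained classifier and reports no path followed from it at a DFT level. Bond orders (Wiberg, IAO basis) and IAO charges are ours, at B3LYP-D3(BJ)/def2-SVP on the set's geometries.

Where is the hydrogen at the saddle point? The optimised structure has H7-N4 at 1.06 Å at the transition state, and the forecast of 1.08 Å for H7-N4 is 0.02 Å longer than the calculated value and counts as a hit. Its old partner comes next: you find O7-H7 at 1.64 Å. In bond orders, the calculation finds H7-N4 with a bond order of 0.74 and O7-H7 with a bond order of 0.15.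

Now the carbon that changes hands. How far is C5 from its new partner? The geometry shows C5-C2 at 2.56 Å. On that distance: the forecast of 2.20 Å for C5-C2 is 0.36 Å shorter than the calculated value. The bond on the other side of C5 appears as C9-C5 at 2.18 Å. Set the two carbon-carbon bonds beside each other in shares of change: C9-C5 has made 63% of its change in bond order, and C5-C2 has made 13% of its change in bond order. You can do this for the two bonds to hydrogen as well: H7-N4 has made 80% of its change in bond order, and O7-H7 has made 83% of its change in bond order. Compare the new bonds directly and the bond order of C5-C2 at the transition state, 0.13, is smaller than that of H7-N4, 0.74. The two bonds that only change their order are computed as C9-O7 with a bond order of 1.55 at the transition state and C2-N4 with a bond order of 1.47.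

What does that make of the transition state as a whole? Over all four bonds, on average the four forming and breaking bonds stand at 60% of their change in bond order. The blind forecast that the transition state would be late does not hold: this is a central transition state.

That leaves the energies. How do the two sides compare? The step comes with a reaction energy of -2.9 kcal/mol. For the way back you have a reverse barrier above the separate products that comes to 37.1 kcal/mol. And how high is the forward climb? The computed answer is a barrier of 34.3 kcal/mol above the separate reactants. Against that number, the blind forecast of 50.0 kcal/mol for the barrier lies 15.7 kcal/mol over the calculated value. A second calculation, at the more reliable ωB97M-V/def2-TZVP//B3LYP-D3(BJ)/def2-SVP and with each molecule at its lowest located minimum, gives this step a forward barrier of 41.6 kcal/mol.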